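What sits on the reacting atoms, as drawn? Take the formyl member: `O=C[C:3]([CH:7]=[CH2:6])=[CH2:4].C/[N:2]=[CH:1]/C1OCCO1>>C[N:2]1[CH2:4][C:3](C=O)=[CH:7][CH2:6][C@H:1]1C1OCCO1`. The imine carbon C1 carries the dioxolane ring and the imine nitrogen N2 carries a methyl group. The diene ends C6 and C4 are both methylene ends. Two bonds form, C6-C1 and C4-N2, and the reacting atoms make a ring of six atoms at the transition state. In the drawn product, C7-C3 rises to a double bond, while C3-C4, C6-C7 and C1-N2 drop to single bonds.

What differs from member to member? The imine `C/N=C/C1OCCO1` stays the same throughout, and the change sits on the diene, in the group on C3. That carbon takes no new bond of its own. It is joined directly to the reacting end C4, and through C7 to the other reacting end, C6. The formyl member joins C3 to a carbon that bears oxygen. The fluoro member `C=CC(=C)F`, the bromo member `C=CC(=C)Br` and the chloro member `C=CC(=C)Cl` join it to a halogen atom. The trifluoromethyl member `C=CC(=C)C(F)(F)F` again joins it to a carbon, this one bearing three fluorine atoms.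

What should such a group do to the climb? At this stage only an expectation can be offered. From the structures one would expect the electronic effect of the group on C3 to decide the order of the barriers. The forecaster reasoned that positive character would build across the C7-C3-C4 fragment at the transition state. Groups able to share electron density with that fragment should ease the reaction, and groups that pull density out should hinder it. The forecaster thought that the halogens would donate through their lone pairs while withdrawing inductively. Bromine was thought to combine the greatest polarizability with the weakest inductive pull, so it should give the lowest barrier. Chlorine should come close behind, and fluorine should be the least favourable of the three because its inductive pull would be strong. The forecaster reasoned that the formyl group would pull density out of the diene by conjugation, and it expected a barrier clearly above those of the halogens. Conjugation should still let the transition state delocalize somewhat. The forecaster judged that the trifluoromethyl group would withdraw purely inductively, and it expected that group to give the highest barrier of all.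

A sceptic wants numbers for that ordering, and their footing has to be plain at the start: the level is ωB97M-V/def2-TZVP//B3LYP-D3(BJ)/def2-SVP in the gas phase, the energies are given in electronic energy and a barrier is counted from the separated molecules, unless something else is named.

How high, then, are the five barriers? The blind forecast that the barriers would rise in the order the bromo member, the chloro member, the fluoro member, the formyl member and the trifluoromethyl member does not hold: in rising order of the barrier in electronic energy above the separated molecules at ωB97M-V/def2-TZVP//B3LYP-D3(BJ)/def2-SVP in the gas phase: the formyl member, 13.4 kcal/mol; the trifluoromethyl member, 17.0 kcal/mol; the bromo member, 20.4 kcal/mol, and the chloro member, 20.8 kcal/mol, about the same; the fluoro member, 23.1 kcal/mol. How wide is the spread? Computed, the five span a range of 9.7 kcal/mol between the lowest and the highest value of the barrier in electronic energy above the separated molecules at ωB97M-V/def2-TZVP//B3LYP-D3(BJ)/def2-SVP in the gas phase in the series. Beside it stands a range of 9.5 kcal/mol between the lowest and the highest value of the barrier in electronic energy above the separated molecules at B3LYP-D3(BJ)/def2-SVP in the gas phase in the series.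

A list of barriers leaves open what else changes along with them, and each candidate has to be tried on its own. The first candidate is the energy of the whole reaction, from the separate reactants to the separate product. In the calculation, in rising order of the reaction energy in electronic energy between the separate, relaxed molecules of the two sides at ωB97M-V/def2-TZVP//B3LYP-D3(BJ)/def2-SVP in the gas phase: the formyl member, -40.4 kcal/mol; the trifluoromethyl member, -39.1 kcal/mol; the bromo member, -37.2 kcal/mol, and the chloro member, -36.9 kcal/mol, about the same; the fluoro member, -34.8 kcal/mol.

Does the reaction energy go along with the barrier here?

Among the five members, in every pair that differs in both, the lower barrier in electronic energy above the separated molecules at ωB97M-V/def2-TZVP//B3LYP-D3(BJ)/def2-SVP in the gas phase goes with the lower reaction energy between the separate, relaxed molecules of the two sides.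

The next candidate is a length at the transition state, the distance across the forming C6-C1 bond. In the optimised structures, in rising order of the length of C6-C1 at the transition state: the fluoro member, 2.26 Å; the chloro member, 2.30 Å, and the bromo member, 2.31 Å, about the same; the trifluoromethyl member, 2.41 Å; the formyl member, 2.79 Å.

Does the C6-C1 distance at the transition state go along with the barrier?

Among the five members, in every pair that differs in both, the lower barrier in electronic energy above the separated molecules at ωB97M-V/def2-TZVP//B3LYP-D3(BJ)/def2-SVP in the gas phase goes with the longer C6-C1 distance at the transition state.

Bond orders offer a second gauge of the forming bonds, and the bond orders are of Wiberg's kind, in the IAO basis, at B3LYP-D3(BJ)/def2-SVP. Where on its path does each member stand at the saddle point? The transition state is early in all five members.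

How far have the two bonds come in the formyl member? C6-C1 has made 14% of its change in bond order at the transition state of the formyl member, and C4-N2 has made 48% of its change in bond order. At the transition state of the formyl member, C4-N2 is further along than C6-C1. What of the trifluoromethyl member? There, C6-C1 has made 27% of its change in bond order at the transition state of the trifluoromethyl member, and C4-N2 has made 47% of its change in bond order. For the fluoro member, C6-C1 has made 35% of its change in bond order at the transition state of the fluoro member, and C4-N2 has made 42% of its change in bond order. The bromo and chloro members remain, and here the mean of the two bonds is enough to ask for: on average the two forming bonds stand at 38% of their change in bond order at the transition state of the bromo member, and on average the two forming bonds stand at 38% of their change in bond order at the transition state of the chloro member.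

One question is left: how evenly do the two bonds share the change in each member? In the computed structures, in rising order of the synchronicity at the transition state: the formyl member, 0.45; the trifluoromethyl member, 0.74; the bromo member, 0.86, and the chloro member, 0.86, about the same; the fluoro member, 0.92.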